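We start with the drawing on the board, `CO[C:7]([CH2:6][C@@H:3](C(F)(F)F)[CH:2]=[CH2:1])=[CH2:5]>>CO[C:7](=[CH2:6])[CH2:5][CH2:1]/[CH:2]=[CH:3]\C(F)(F)F`. C3 carries the trifluoromethyl group and a hydrogen, and it stands next to C2, which opens the vinyl end running out to C1. C7 carries the methoxy group, and its double bond runs to the methylene end C5. Between C3 and C7 stands one methylene, C6. Reading along the chain from C1 to C5, we pass C2, C3, C6 and C7, with a double bond at each end of that chain.

Now compare the two sides. C1-C5 forms and C3-C6 breaks. C2-C3 rises to a double bond and C6-C7 rises to a double bond, while C1-C2 drops to a single bond and C7-C5 drops to a single bond. The trifluoromethyl group ends up on a doubly bonded carbon, C3, and the methoxy group stays on C7, now doubly bonded to C6.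

As drawn, from left to right, this step is a Cope rearrangement.

The saddle point and the minima on both sides are optimised at B3LYP-D3(BJ)/def2-SVP. At the saddle point the six reacting atoms form a ring that lies roughly as in the boat form of cyclohexane. Every other level we look at today is a single point on those same structures.

We put our questions on the board. How high is the barrier at the level of the geometry? What is the reaction energy there? What do the other two levels give on the same structures, and how far does each stand from the first?

Unless something else is named, an energy here is an electronic energy at B3LYP-D3(BJ)/def2-SVP in the gas phase and a barrier is counted from the reactant at its lowest located minimum. The calculation gives a 41.1 kcal/mol barrier at B3LYP-D3(BJ)/def2-SVP in the gas phase, in electronic energy, above the reactant at its lowest located minimum. For the overall change we write down a reaction energy of 2.6 kcal/mol at B3LYP-D3(BJ)/def2-SVP in the gas phase, in electronic energy, between the reactant and the product, each at its lowest located minimum.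

Now we take the next level on the structures we already have. Its single points yield a 45.2 kcal/mol barrier at M06-2X/6-31G(d)//B3LYP-D3(BJ)/def2-SVP in the gas phase, in electronic energy, above the reactant at its lowest located minimum. Beside that we write a reaction energy of 3.0 kcal/mol at M06-2X/6-31G(d)//B3LYP-D3(BJ)/def2-SVP in the gas phase, in electronic energy, between the reactant and the product, each at its lowest located minimum. Going from B3LYP-D3(BJ)/def2-SVP to M06-2X/6-31G(d)//B3LYP-D3(BJ)/def2-SVP, in electronic energy in the gas phase, raises the barrier, counted from the reactant at its lowest located minimum, by 4.1 kcal/mol.

One more level remains on our list, again on those structures. Its single points yield a 48.2 kcal/mol barrier at ωB97M-V/def2-TZVP//B3LYP-D3(BJ)/def2-SVP in the gas phase, in electronic energy, above the reactant at its lowest located minimum. Beside that stands a reaction energy of 3.2 kcal/mol at ωB97M-V/def2-TZVP//B3LYP-D3(BJ)/def2-SVP in the gas phase, in electronic energy, between the reactant and the product, each at its lowest located minimum. Going from B3LYP-D3(BJ)/def2-SVP to ωB97M-V/def2-TZVP//B3LYP-D3(BJ)/def2-SVP, in electronic energy in the gas phase, raises the barrier, counted from the reactant at its lowest located minimum, by 7.1 kcal/mol.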